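The forecaster could see the drawn structures, the list of bonds that change, the level of theory and the medium; no energy, length or bond order of the calculation was available to it. The reactant is `c1ccc(O[C:5]([CH2:8][CH2:7][CH:6]=[CH2:3])=[CH2:9])cc1` and the product is `c1ccc(O[C:5](=[CH2:8])[CH2:9][CH2:3][CH:6]=[CH2:7])cc1`. Stripped of their labels the two drawings are the same molecule, `C=CCCC(=C)Oc1ccccc1`. In the reactant a chain of six carbon atoms runs C9, C5, C8, C7, C6, C3, with a double bond at each end and a phenoxy group on C5. C3-C9 forms between the two chain ends, and C7-C8 breaks in the middle of the chain. C6-C7 rises to a double bond, and so does C8-C5. C3-C6 drops to a single bond, and C5-C9 does likewise. At the transition state the reacting atoms form a ring of six atoms in the chair shape.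

From the identity of reactant and product the forecaster reasoned that neither end of the path would pull the transition state toward itself. The transition state was therefore expected to be central, and the forming and breaking bonds were expected to have similar lengths. The forecaster thought that the oxygen substituent on C5 would support radical-like character at the middle carbon of its three-carbon fragment. It reasoned that this should draw the two fragments closer and make both partial bonds somewhat shorter than in the unsubstituted hydrocarbon. The same effect was expected to take something off the barrier of the parent diene. The forecaster judged that the phenyl ring on oxygen would weaken the donor somewhat compared with a simple alkoxy group. No relief of any other kind was thought to be on offer, so the forecaster expected the barrier of an uncatalysed pericyclic shift.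

The geometry comes before the energy. In the optimised reactant the bond that is to break is an ordinary single bond, C7-C8 at 1.54 Å at the reactant end of the path. The saddle point has C3-C9 at 2.02 Å at the transition state. For this new bond, the forecast of 1.97 Å for C3-C9 was 0.05 Å too short, which counts as a hit. The other partial bond of the ring appears as C7-C8 at 2.02 Å. The forecast of 2.00 Å for C7-C8 was 0.02 Å too short, which counts as a hit.

How far each bond has come is a matter of bond orders, and a convention is needed: charges are IAO charges and bond orders are Wiberg bond orders in the IAO basis, at B3LYP-D3(BJ)/def2-SVP. The two partial bonds appear as C3-C9 with a bond order of 0.51 at the transition state and C7-C8 with a bond order of 0.51. Within the fragment that bears the phenoxy group the calculation finds C8-C5 with a bond order of 1.37 and C5-C9 with a bond order of 1.37. The other fragment shows C6-C7 with a bond order of 1.42 and C3-C6 with a bond order of 1.42. Expressed as progress, the two forming and breaking bonds have made 50% of their change in bond order on average. The whole set of changing bonds yields a synchronicity of 0.96 at the transition state, and the path runs in one stage. As to where the saddle point lies along the path, the blind forecast that the transition state would be central holds: the transition state is central.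

The energies remain. Their convention is this: unless something else is named, an energy here is an electronic energy at ωB97M-V/def2-TZVP on geometries from B3LYP-D3(BJ)/def2-SVP in the gas phase, and a barrier is counted from the minimum at the reactant end of the path. Between the two ends the computed path has a reaction energy in electronic energy between the minima at the two ends of the path at ωB97M-V/def2-TZVP//B3LYP-D3(BJ)/def2-SVP in the gas phase that comes to -1.7 kcal/mol. The climb to the chair saddle point comes out as a barrier in electronic energy above the minimum at the reactant end of the path at ωB97M-V/def2-TZVP//B3LYP-D3(BJ)/def2-SVP in the gas phase that comes to 37.4 kcal/mol. Against that value, the blind forecast of 30.0 kcal/mol for the barrier in electronic energy above the minimum at the reactant end of the path at ωB97M-V/def2-TZVP//B3LYP-D3(BJ)/def2-SVP in the gas phase was 7.4 kcal/mol too low.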